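Groups on the reacting atoms first, all read off `n1(c(=O)[nH]c(cc1=O)Nc1cc(c(C)cc1)[C:7](=[CH2:9])C)CCCCOC.C[N:8](C)[CH2:3]>>c1c([C:7]([CH2:9][CH2:3][N:8](C)C)C)c(C)ccc1Nc1cc(n(c(=O)[nH]1)CCCCOC)=O`. C9 bears two hydrogens and is double-bonded to C7. C7 carries a methyl group and the aryl ring, and a ring carbon ortho to it carries a methyl group too. C3 is a radical carbon with two hydrogens, bonded to N8, and N8 carries two methyl groups. The change drawn is an addition of a carbon radical to the methylene carbon of a vinyl arene. The new bond is C9-C3, and C9-C7 becomes single. In the product C7 carries the unpaired electron.

The forecaster reasoned that the nitrogen lone pair would stabilise the attacking radical and leave it less reactive than a simple alkyl radical. It expected the new sigma bond and the tertiary benzylic radical to pay against that. The forecaster thought the ring methyl group and the methyl on C7 would twist the alkene out of the aryl plane in the reactant. It expected the product radical to get less than full benzylic stabilisation for the same reason. The forecaster expected a clearly exothermic step with an early transition state. Attack at an unhindered methylene carbon should avoid trouble too. The forecaster expected little polar assistance between a nucleophilic radical and a non-acceptor alkene. The radical should also give up some nitrogen delocalisation at the transition state. Weak long-range attraction between the partners should offset part of this.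

Convention for these notes: counting starts at the separate molecules, with gas-phase electronic energy, unless said otherwise. Both geometries and energies were computed with a neural network potential named OrbMol v2.

The saddle point sits at a 3.1 kcal/mol barrier in electronic energy above the separate molecules. For that climb, the blind forecast of 5.0 kcal/mol for the barrier in electronic energy above the isolated molecules lies 1.9 kcal/mol over the calculated value. The barrier belongs to a single initial conformer.

Next kind of energy. Low modes after Grimme means that each vibration's entropy is placed between that of a harmonic oscillator and that of a free rotor, the softer the vibration the closer to the rotor, while zero-point energy and enthalpy stay harmonic. On the scale of free energy (298 K and 1 atm, low modes after Grimme), the barrier counted from the separate molecules is 15.3 kcal/mol above its value in electronic energy. The saddle point then stands at an 18.4 kcal/mol barrier in free energy above the isolated molecules.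

Now a second zero for the same saddle point. Here the computation shows a 7.8 kcal/mol barrier in electronic energy above the complex of both partners. From the complex of both partners the electronic barrier is 4.7 kcal/mol higher than from the separate molecules. The free-energy partner of that number is a 10.5 kcal/mol barrier in free energy above the two partners' complex.

Last, the product side. The step comes with a reaction energy that comes to -18.6 kcal/mol in electronic energy between the path's two minima (counted from the reactants' complex, not from the isolated molecules). It also comes with a reaction energy that comes to -23.3 kcal/mol in electronic energy between the separated, relaxed molecules of both sides. The blind forecast of -22.0 kcal/mol for the reaction energy in electronic energy between the separate, relaxed molecules of both sides lies 1.3 kcal/mol over the calculated value. The potential approximates ωB97M-V with def2-TZVPD. The energy of the separated reactants was raised by four tenths of a kcal/mol, to agree with DFT on similar steps.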